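`COC[C:9]#[N+:4][N-:2]C.N#CC[N:5]=[CH2:3]`

Both reactions start from the same partner, `[CH2:3]=[N:5]CC#N`, whose N5 and C3 are joined by a double bond. In both, the other partner carries a methyl group on N2, with N2 bonded to N4 and N4 bonded by a triple bond to C9. The reaction is drawn for the methoxymethyl member as `COC[C:9]#[N+:4][N-:2]C.N#CC[N:5]=[CH2:3]>>COC[C:9]1=[N:4][N:2](C)[CH2:3][N:5]1CC#N` and for the 4-methylphenyl member as `Cc1ccc([C:9]#[N+:4][N-:2]C)cc1.N#CC[N:5]=[CH2:3]>>Cc1ccc([C:9]2=[N:4][N:2](C)[CH2:3][N:5]2CC#N)cc1`. Two bonds form in each, C9-N5 and N2-C3, and a ring of five atoms closes, in which N5-C3 drops to a single bond and N4-C9 drops to a double bond. What differs is the group on C9: methoxymethyl in one reaction, 4-methylphenyl in the other. C9 is itself an atom that gains a bond: the change sits directly on a reacting atom. How high is the barrier in each member? How far has each new bond come at the transition state, and what charge sits on the reacting atoms?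

What follows is electronic energy at ωB97M-V/def2-TZVP on geometries from B3LYP-D3(BJ)/def2-SVP in the gas phase, with each barrier counted from the complex of the two partners, wherever nothing else is named. In the calculation, from the 4-methylphenyl member to the methoxymethyl member the barrier in electronic energy above the complex of the two partners at ωB97M-V/def2-TZVP//B3LYP-D3(BJ)/def2-SVP in the gas phase goes up by 2.6 kcal/mol, from 9.4 kcal/mol to 12.0 kcal/mol.

By bond order is meant the Wiberg bond order in the IAO basis, by charge the IAO charge, at B3LYP-D3(BJ)/def2-SVP. The group stands on C9. The bond to look at is C9-N5, and then N2-C3. The two members are about the same in the share of its change in bond order that C9-N5 has made, the share of its change in bond order that N2-C3 has made and the charge on N2, all at the transition state. Within each member the two new bonds can also be set side by side: at the transition state of the methoxymethyl member, N2-C3 and C9-N5 are about equally far along, and N2-C3 and C9-N5 are about equally far along at the transition state of the 4-methylphenyl member. Along the path, the transition state is early in both members. On the atom that carries the group, the charge on C9 at the transition state of the methoxymethyl member, 0.02 e, is more negative than that at the transition state of the 4-methylphenyl member, 0.07 e. Among the atoms of the shared partner, the methoxymethyl member has N5 with a charge of -0.29 e at the transition state of the methoxymethyl member and C3 with a charge of -0.08 e. The 4-methylphenyl member has N5 with a charge of -0.31 e at the transition state of the 4-methylphenyl member and C3 with a charge of -0.10 e.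

Both members end in the drawn ring, and the reaction energy in electronic energy between the minima at the two ends of the path at ωB97M-V/def2-TZVP//B3LYP-D3(BJ)/def2-SVP in the gas phase for the methoxymethyl member, -57.6 kcal/mol, is higher than that for the 4-methylphenyl member, -59.3 kcal/mol. A second set of barriers comes from the method used for the geometries. The methoxymethyl member has a 10.2 kcal/mol barrier in electronic energy above the complex of the two partners at B3LYP-D3(BJ)/def2-SVP in the gas phase for the methoxymethyl member. The 4-methylphenyl member has an 8.6 kcal/mol barrier in electronic energy above the complex of the two partners at B3LYP-D3(BJ)/def2-SVP in the gas phase for the 4-methylphenyl member.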